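The forecaster could see the structures, the bonds that change, the level and the medium; it could see no number of the calculation. The step it had before it is this one: `CC(C)[S@@:8]([CH2:3][CH:9]=[CH2:7])=[N:6]C(=O)C1CC1>>CC(C)[S:8][N:6](C(=O)C1CC1)[CH2:7][CH:9]=[CH2:3]`. As drawn, from left to right, this step is a [2,3] rearrangement of an allyl sulfilimine to an N-allyl sulfenamide.

In the reactant S8 carries the isopropyl group, the allyl chain through C3 and a double bond to N6, and N6 bears the cyclopropanecarbonyl group. In the product S8 keeps the isopropyl group and is singly bonded to N6, which also holds C7 and the same acyl group. As drawn, C7-N6 forms, C3-S8 breaks, C9-C3 rises to a double bond and C7-C9 drops to a single bond. The drawing leaves open how high the barrier stands, how long the two bonds are at the transition state and where that point lies along the path.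

The forecaster reasoned that trading a carbon-sulfur bond for a carbon-nitrogen bond would release energy. It concluded that the transition state would be early. It expected the breaking bond to be only moderately stretched at that point and the forming bond to be still long. The forecaster thought the acyl group would temper the nucleophilicity of N6 and raise the barrier somewhat. The forecaster guessed a figure for the barrier and a figure for each of the two bond lengths.

The calculation locates a saddle point with a single imaginary frequency of 228i cm-1, and the path runs in one stage. On the breaking side the path opens with C3-S8 at 1.88 Å at the reactant end of the path. The optimised saddle point has C3-S8 at 2.48 Å at the transition state. The forecast of 2.40 Å for C3-S8 was 0.08 Å too short, which counts as a hit. On the forming side the path closes with C7-N6 at 1.46 Å at the product end of the path. The saddle point itself has C7-N6 at 2.27 Å at the transition state. The forecast of 2.25 Å for C7-N6 was 0.02 Å too short, which counts as a hit.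

How far each bond has come is the next question, and it is asked in bond orders: the charges are IAO charges and the bond orders are of Wiberg's kind, in the IAO basis, at B3LYP-D3(BJ)/def2-SVP. The saddle point carries a C7-N6 bond order of 0.31 at the transition state and a C3-S8 bond order of 0.35. Inside the allyl chain the same structure has a C9-C3 bond order of 1.47 and a C7-C9 bond order of 1.49. Set against the two ends of the path, C7-N6 stands at 30% of its change in bond order, while C3-S8 stands at 58% of its change in bond order. The two forming and breaking bonds have made 44% of their change in bond order on average. The blind forecast that the transition state would be early does not hold: the transition state is central.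

The motion across the saddle point has its own division between the two bonds: of the stretching of the two forming and breaking bonds in the imaginary mode, C7-N6 makes up 70%. The charges on the two atoms that stay bonded to each other can be followed as well. The sulfur atom passes from a charge of 0.81 e on S8 at the reactant end of the path to a charge of 0.51 e on S8 at the transition state. The nitrogen atom passes from a charge of -0.68 e on N6 at the reactant end of the path to a charge of -0.56 e on N6 at the transition state.

The energies remain. Here the level is ωB97M-V/def2-TZVP//B3LYP-D3(BJ)/def2-SVP in the gas phase, energies are told in electronic energy with zero-point energy and a barrier is measured from the reactant at its lowest located minimum, save where something else is named. Between the two ends of the step the calculation places a reaction energy of -20.2 kcal/mol at ωB97M-V/def2-TZVP//B3LYP-D3(BJ)/def2-SVP in the gas phase, in electronic energy with zero-point energy, between the reactant and the product, each at its lowest located minimum. As for the height of the climb, the barrier in electronic energy with zero-point energy above the reactant at its lowest located minimum in the gas phase, always with the saddle point and the minima on both sides as optimised at B3LYP-D3(BJ)/def2-SVP, comes to 12.9 kcal/mol at B3LYP-D3(BJ)/def2-SVP, 13.1 kcal/mol at B3LYP-D3(BJ)/6-31G(d), 18.5 kcal/mol at M06-2X/6-31G(d), 19.1 kcal/mol at ωB97X-D/def2-SVP and 22.7 kcal/mol at ωB97M-V/def2-TZVP. The blind forecast of 19.0 kcal/mol for the barrier in electronic energy with zero-point energy above the reactant at its lowest located minimum at ωB97M-V/def2-TZVP//B3LYP-D3(BJ)/def2-SVP in the gas phase was 3.7 kcal/mol too low.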